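In `C[C:5](=[CH2:2])[C:1](F)=[CH2:8].c1coc(C[CH:3]=[O:7])n1>>C[C:5]1=[C:1](F)[CH2:8][C@@H:3](Cc2ncco2)[O:7][CH2:2]1`, a fluorine atom sits on C1 and a methyl group on C5, while C2 and C8 are methylene ends. C3 is the aldehyde carbon, double-bonded to O7, and a methylene group links it to the oxazole ring. As drawn, from left to right, this step is a hetero-Diels-Alder reaction of a diene with a heterodienophile. The new bonds C8-C3 and C2-O7 form. C1-C5 rises to a double bond, C8-C1 drops to a single bond, C5-C2 drops to a single bond and C3-O7 drops to a single bond. The product ring holds six atoms: C1, C5, C2, O7, C3 and C8.

From the structures one would expect a carbonyl group to be a weaker reaction partner than an activated alkene. The forecaster reasoned that nothing would pull electron density out of this aldehyde because it carries only an alkyl substituent. The forecaster thought that the lack of a catalyst would count against the reaction as well. For the energy of the whole step, the forecaster reasoned that two pi bonds would be traded for a new carbon-carbon and a new carbon-oxygen bond. It expected the strong carbonyl pi bond to make the gain smaller than with an all-carbon partner.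

Here the level is ωB97M-V/def2-TZVP//B3LYP-D3(BJ)/def2-SVP in the gas phase, energies are told in electronic energy and a barrier is measured from the separated molecules, save where something else is named. The calculation finds a barrier of 22.3 kcal/mol at ωB97M-V/def2-TZVP//B3LYP-D3(BJ)/def2-SVP in the gas phase, in electronic energy, above the separated molecules. The blind forecast of 27.0 kcal/mol for the barrier in electronic energy above the separated molecules at ωB97M-V/def2-TZVP//B3LYP-D3(BJ)/def2-SVP in the gas phase came out 4.7 kcal/mol too high.

Zero-point energy is the first term to enter. The saddle point then stands at a barrier of 24.3 kcal/mol at ωB97M-V/def2-TZVP//B3LYP-D3(BJ)/def2-SVP in the gas phase, in electronic energy with zero-point energy, above the separated molecules. The enthalpy of activation is the heat content that the transition state has above the reactants at constant pressure. Its value here is a barrier of 23.6 kcal/mol at ωB97M-V/def2-TZVP//B3LYP-D3(BJ)/def2-SVP in the gas phase, in enthalpy, above the separated molecules. The next step along this ladder brings a barrier of 37.7 kcal/mol at ωB97M-V/def2-TZVP//B3LYP-D3(BJ)/def2-SVP in the gas phase, in free energy (harmonic, 1 atm), above the separated molecules. A second treatment of the low modes yields a barrier of 38.3 kcal/mol at ωB97M-V/def2-TZVP//B3LYP-D3(BJ)/def2-SVP in the gas phase, in free energy (low modes after Grimme, 1 atm), above the separated molecules. The standard state is the last choice of this kind. It leads to a barrier of 35.8 kcal/mol at ωB97M-V/def2-TZVP//B3LYP-D3(BJ)/def2-SVP in the gas phase, in free energy (harmonic, 1 M), above the separated molecules. With the low modes treated as before, the figure is a barrier of 36.4 kcal/mol at ωB97M-V/def2-TZVP//B3LYP-D3(BJ)/def2-SVP in the gas phase, in free energy (low modes after Grimme, 1 M), above the separated molecules.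

The geometries can stay while the method varies. One set of structures, the saddle point and the minima on both sides as optimised at B3LYP-D3(BJ)/def2-SVP, gives a barrier in electronic energy above the separated molecules in the gas phase of 15.6 kcal/mol at B3LYP-D3(BJ)/def2-SVP, 20.4 kcal/mol at B3LYP-D3(BJ)/def2-TZVP, 13.6 kcal/mol at PBE0-D3(BJ)/def2-SVP, 21.5 kcal/mol at ωB97X-D/6-311+G(d,p) and 22.3 kcal/mol at ωB97M-V/def2-TZVP. Set against the level of the geometries, going from B3LYP-D3(BJ)/def2-SVP to B3LYP-D3(BJ)/def2-TZVP//B3LYP-D3(BJ)/def2-SVP, in electronic energy in the gas phase, raises the barrier, counted from the separated molecules, by 4.8 kcal/mol. The same comparison continues: going from B3LYP-D3(BJ)/def2-SVP to ωB97X-D/6-311+G(d,p)//B3LYP-D3(BJ)/def2-SVP, in electronic energy in the gas phase, raises the barrier, counted from the separated molecules, by 5.9 kcal/mol. In the third case, going from B3LYP-D3(BJ)/def2-SVP to PBE0-D3(BJ)/def2-SVP//B3LYP-D3(BJ)/def2-SVP, in electronic energy in the gas phase, lowers the barrier, counted from the separated molecules, by 2.0 kcal/mol.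

Continuum models come last. The barrier, counted from the separated molecules, rises by 3.3 kcal/mol on the way from the gas phase into a conductor-like polarizable continuum model of acetonitrile, at B3LYP-D3(BJ)/def2-SVP, in electronic energy, and the barrier, counted from the separated molecules, rises by 2.8 kcal/mol on the way from the gas phase into the SMD (solvation model based on density) continuum model of acetonitrile, at B3LYP-D3(BJ)/def2-SVP, in electronic energy. The barrier, counted from the separated molecules, rises by 1.8 kcal/mol on the way from the gas phase into a conductor-like polarizable continuum model of toluene, at B3LYP-D3(BJ)/def2-SVP, in electronic energy, and the barrier, counted from the separated molecules, rises by 1.1 kcal/mol on the way from the gas phase into the SMD (solvation model based on density) continuum model of toluene, at B3LYP-D3(BJ)/def2-SVP, in electronic energy.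

The step ends with a reaction energy of -26.3 kcal/mol at ωB97M-V/def2-TZVP//B3LYP-D3(BJ)/def2-SVP in the gas phase, in electronic energy, between the minima at the two ends of the path. The geometry's own level gives a reaction energy of -24.5 kcal/mol at B3LYP-D3(BJ)/def2-SVP in the gas phase, in electronic energy, between the minima at the two ends of the path. The step also has a reaction energy of -29.6 kcal/mol at ωB97M-V/def2-TZVP//B3LYP-D3(BJ)/def2-SVP in the gas phase, in electronic energy, between the separate, relaxed molecules of the two sides. The blind forecast of -22.0 kcal/mol for the reaction energy in electronic energy between the separate, relaxed molecules of the two sides at ωB97M-V/def2-TZVP//B3LYP-D3(BJ)/def2-SVP in the gas phase came out 7.6 kcal/mol too high.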